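We begin with the ring of atoms in which the bonds change, and we write the step on the board: `c1csc([C:2]#[N+:5][O-:7])c1.Br[CH:6]=[CH2:9]>>Br[C@@H:6]1[C:2](c2cccs2)=[N:5][O:7][CH2:9]1`. At the saddle point the reacting atoms form a ring of five atoms, and we walk round it: C2, N5, O7, C9, C6, back to C2. On the left, C2 carries the thiophene ring and is joined to N5, and N5 is joined to the formally negative O7. In the other molecule, C6 carries the bromine and C9 is the methylene end. Two new bonds have to appear: C2-C6 forms, and O7-C9 forms. C6-C9 drops to a single bond. C2-N5 is drawn triple on the left and double on the right. The step drawn here, read from left to right, is a 1,3-dipolar cycloaddition of a nitrile oxide to an alkene.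

All our structures come from one optimisation: the saddle point and the minima on both sides are optimised at B3LYP-D3(BJ)/def2-SVP in the gas phase, and every other level on the board is a single point on those structures. So two questions stand open. How high is this saddle point at each level? And what does each level give for the energy of the whole step?

We start with the geometry's own level. For the numbers to come, unless the sentence names something else, read every energy as electronic energy at B3LYP-D3(BJ)/def2-SVP in the gas phase and every barrier as measured from the separated molecules. The calculation gives a 10.2 kcal/mol barrier in electronic energy above the separated molecules at B3LYP-D3(BJ)/def2-SVP in the gas phase. The whole step comes to a reaction energy of -44.2 kcal/mol in electronic energy between the separate, relaxed molecules of the two sides at B3LYP-D3(BJ)/def2-SVP in the gas phase.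

Now we go through the names one part at a time. The first stop carries a 17.7 kcal/mol barrier in electronic energy above the separated molecules at B3LYP/def2-SVP//B3LYP-D3(BJ)/def2-SVP in the gas phase. At B3LYP-D3(BJ)/def2-SVP, in electronic energy, the D3(BJ) dispersion term lowers the barrier, counted from the separated molecules, by 7.5 kcal/mol. The whole step there comes to a reaction energy of -37.0 kcal/mol in electronic energy between the separate, relaxed molecules of the two sides at B3LYP/def2-SVP//B3LYP-D3(BJ)/def2-SVP in the gas phase.

Next we turn to the basis sets, one after another. The first swap carries an 8.1 kcal/mol barrier in electronic energy above the separated molecules at B3LYP-D3(BJ)/6-31G(d)//B3LYP-D3(BJ)/def2-SVP in the gas phase. Going from B3LYP-D3(BJ)/def2-SVP to B3LYP-D3(BJ)/6-31G(d)//B3LYP-D3(BJ)/def2-SVP, in electronic energy in the gas phase, lowers the barrier, counted from the separated molecules, by 2.1 kcal/mol. The whole step there comes to a reaction energy of -48.7 kcal/mol in electronic energy between the separate, relaxed molecules of the two sides at B3LYP-D3(BJ)/6-31G(d)//B3LYP-D3(BJ)/def2-SVP in the gas phase. The second swap carries a 12.4 kcal/mol barrier in electronic energy above the separated molecules at B3LYP-D3(BJ)/def2-TZVP//B3LYP-D3(BJ)/def2-SVP in the gas phase. Going from B3LYP-D3(BJ)/def2-SVP to B3LYP-D3(BJ)/def2-TZVP//B3LYP-D3(BJ)/def2-SVP, in electronic energy in the gas phase, raises the barrier, counted from the separated molecules, by 2.2 kcal/mol. For the whole step we write down a reaction energy of -40.7 kcal/mol in electronic energy between the separate, relaxed molecules of the two sides at B3LYP-D3(BJ)/def2-TZVP//B3LYP-D3(BJ)/def2-SVP in the gas phase.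

That leaves the second functional on the board, and we take it through the same two basis sets. The first pairing carries a 13.8 kcal/mol barrier in electronic energy above the separated molecules at M06-2X/6-31G(d)//B3LYP-D3(BJ)/def2-SVP in the gas phase. Going from B3LYP-D3(BJ)/def2-SVP to M06-2X/6-31G(d)//B3LYP-D3(BJ)/def2-SVP, in electronic energy in the gas phase, raises the barrier, counted from the separated molecules, by 3.6 kcal/mol. The whole step there comes to a reaction energy of -53.6 kcal/mol in electronic energy between the separate, relaxed molecules of the two sides at M06-2X/6-31G(d)//B3LYP-D3(BJ)/def2-SVP in the gas phase. The second pairing carries a 17.8 kcal/mol barrier in electronic energy above the separated molecules at M06-2X/def2-TZVP//B3LYP-D3(BJ)/def2-SVP in the gas phase. Going from B3LYP-D3(BJ)/def2-SVP to M06-2X/def2-TZVP//B3LYP-D3(BJ)/def2-SVP, in electronic energy in the gas phase, raises the barrier, counted from the separated molecules, by 7.6 kcal/mol. For the whole step we write down a reaction energy of -46.8 kcal/mol in electronic energy between the separate, relaxed molecules of the two sides at M06-2X/def2-TZVP//B3LYP-D3(BJ)/def2-SVP in the gas phase.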